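`C[C@H:1]([CH:7]=O)[CH2:3][NH2:8]`

Reading this as someone who makes molecules, I look at C1 in `C[C@H:1]([CH:7]=O)[CH2:3][NH2:8]`. It carries a methyl group, the aldehyde carbon C7 and the methylene carbon C3, and it is the one stereocentre in the molecule. C3 carries the amino nitrogen N8. The amine and the aldehyde therefore hang on neighbouring positions, and N8 and C7 stand three bonds apart through C3 and C1.

The reaction as drawn is `C[C@H:1]([CH:7]=O)[CH2:3][NH2:8]>>C[CH:1]=[CH2:3].O=[CH:7][NH2:8]`. Reading across the arrow, the new bond N8-C7 forms, C1-C7 breaks, C3-N8 breaks, and C1-C3 rises to a double bond, all in the same step. The amino group ends up on the aldehyde carbon, which gives formamide, and the other three carbons leave as propene, with the methyl group untouched and the stereocentre gone. Every hydrogen stays on the atom that carried it as drawn. At the saddle point the reacting atoms C1, C3, N8 and C7 form a ring of four atoms.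

The saddle point and the minima on both sides were optimised at B3LYP-D3(BJ)/def2-SVP, and every other level here is a single point on those structures. How high is this saddle point above the amino aldehyde? How far does that number differ from level to level? Which sign does the reaction energy carry at each level?

For the numbers that come next, the level is B3LYP-D3(BJ)/def2-SVP in the gas phase and the energies are given in electronic energy, unless something else is named; a barrier is counted from the minimum at the reactant end of the path. The calculation gives a barrier in electronic energy above the minimum at the reactant end of the path at B3LYP-D3(BJ)/def2-SVP in the gas phase that comes to 59.5 kcal/mol. The first single point on those structures yields a barrier in electronic energy above the minimum at the reactant end of the path at B3LYP/def2-SVP//B3LYP-D3(BJ)/def2-SVP in the gas phase that comes to 59.6 kcal/mol. The second brings a barrier in electronic energy above the minimum at the reactant end of the path at M06-2X/def2-TZVP//B3LYP-D3(BJ)/def2-SVP in the gas phase that comes to 64.1 kcal/mol. The third brings a barrier in electronic energy above the minimum at the reactant end of the path at ωB97M-V/def2-TZVP//B3LYP-D3(BJ)/def2-SVP in the gas phase that comes to 63.9 kcal/mol.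

Now the two ends of the path, with propene and formamide set against the amino aldehyde. Computed on the optimised structures, the balance is a reaction energy in electronic energy between the minima at the two ends of the path at B3LYP-D3(BJ)/def2-SVP in the gas phase that comes to -0.1 kcal/mol. Beside it stands a reaction energy in electronic energy between the minima at the two ends of the path at B3LYP/def2-SVP//B3LYP-D3(BJ)/def2-SVP in the gas phase that comes to -1.8 kcal/mol. The second single point brings a reaction energy in electronic energy between the minima at the two ends of the path at M06-2X/def2-TZVP//B3LYP-D3(BJ)/def2-SVP in the gas phase that comes to 1.8 kcal/mol. The third brings a reaction energy in electronic energy between the minima at the two ends of the path at ωB97M-V/def2-TZVP//B3LYP-D3(BJ)/def2-SVP in the gas phase that comes to 2.0 kcal/mol.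

How far apart do the barriers lie, then, taking them in the same order? At B3LYP-D3(BJ)/def2-SVP, in electronic energy, the D3(BJ) dispersion term moves the barrier, counted from the minimum at the reactant end of the path, by 0.2 kcal/mol, which counts as about the same. For the second single point, in electronic energy in the gas phase, the change from B3LYP-D3(BJ)/def2-SVP to M06-2X/def2-TZVP//B3LYP-D3(BJ)/def2-SVP raises the barrier, counted from the minimum at the reactant end of the path, by 4.7 kcal/mol. For the third, in electronic energy in the gas phase, the change from B3LYP-D3(BJ)/def2-SVP to ωB97M-V/def2-TZVP//B3LYP-D3(BJ)/def2-SVP raises the barrier, counted from the minimum at the reactant end of the path, by 4.4 kcal/mol.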